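`C[N+:8](C)([CH2:6][CH3:3])[CH-:7][c:2]1ncco1`

Look at the drawing with me. N8 carries a formal positive charge, two methyl groups and an ethyl group, attached through C6, whose end carbon C3 bears H3. Next to N8 sits C7, with a formal negative charge, and C7 bears the oxazole ring through C2. Here is the step: `C[N+:8](C)([CH2:6][CH3:3])[CH-:7][c:2]1ncco1>>[CH2:3]=[CH2:6].C[N:8](C)[CH2:7][c:2]1ncco1`. As drawn, from left to right, this step is an alpha',beta elimination of a free ammonium ylide over five centres, the ylide carbon taking the beta hydrogen, giving an alkene and a tertiary amine.

What has to change? H3-C7 forms, H3-C3 breaks and C6-N8 breaks, while C3-C6 rises to a double bond. So does H3 travel on its own, or does N8 depart in the same motion? And which bond moves when? By bond order is meant the Wiberg bond order in the IAO basis, by charge the IAO charge, at B3LYP-D3(BJ)/def2-SVP.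

Now go to the saddle point. The optimised structure has H3-C7 at 1.58 Å and H3-C3 at 1.27 Å and C6-N8 at 2.26 Å at the transition state. Compare H3-C3 at 1.10 Å at the reactant end of the path and C6-N8 at 1.54 Å. How far has each bond come? H3-C7 stands at 33% of its change in bond order at the transition state, and H3-C3 stands at 37% of its change in bond order. C6-N8 stands at 67% of its change in bond order. What about the sequence? Along the path H3-C3 and H3-C7 change together, and along the path C6-N8 changes before H3-C7. Where does this saddle point lie between the two ends? The three forming and breaking bonds have made 46% of their change in bond order on average at the transition state, and the transition state is central. Is there an intermediate stop along the way? The path has a single stage.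

What is actually moving at the saddle point? You find a single imaginary frequency of 602i cm-1 there. H3-C7 makes up 63% of the stretching of the three forming and breaking bonds in the imaginary mode, and H3-C3 makes up 34% of the stretching of the three forming and breaking bonds in the imaginary mode.

And does C7 keep its charge as H3 arrives? Set C7 with a charge of -0.41 e at the reactant end of the path beside C7 with a charge of -0.21 e at the transition state. For the departing nitrogen, set N8 with a charge of 0.10 e at the reactant end of the path beside N8 with a charge of -0.07 e at the transition state.

How high is the climb? What follows is free energy (harmonic, 1 atm) at ωB97M-V/def2-TZVP on geometries from B3LYP-D3(BJ)/def2-SVP in the gas phase, with each barrier counted from the minimum at the reactant end of the path, wherever nothing else is named. The calculation gives a 21.6 kcal/mol barrier at ωB97M-V/def2-TZVP//B3LYP-D3(BJ)/def2-SVP in the gas phase, in free energy (harmonic, 1 atm), above the minimum at the reactant end of the path. And where does the step end? With ethene and the tertiary amine, the path closes on a -24.9 kcal/mol reaction energy at ωB97M-V/def2-TZVP//B3LYP-D3(BJ)/def2-SVP in the gas phase, in free energy (harmonic, 1 atm), between the minima at the two ends of the path.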